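`c1csc([C:1]#[N+:4][O-:5])c1.C[C:9](C)=[CH:8]Br`

Two bonds have to be made in this step, C1-C8 and O5-C9, and none is drawn as broken. The reaction as drawn is `c1csc([C:1]#[N+:4][O-:5])c1.C[C:9](C)=[CH:8]Br>>C[C:9]1(C)[O:5][N:4]=[C:1](c2cccs2)[C@H:8]1Br`. As drawn, from left to right, this step is a 1,3-dipolar cycloaddition of a nitrile oxide to an alkene. On the left, C1 carries the thiophene ring through the ring carbon next to sulfur and is joined by a triple bond to N4, which carries O5. The formal charges stand on N4, positive, and on O5, negative. In the alkene, C8 and C9 are joined by a double bond; C8 carries the bromine and one hydrogen, and C9 carries two methyl groups. On the right, C1, N4, O5, C9 and C8 make up a five-membered ring, and the formal charges are gone. In that ring, O5 sits between N4 and C9, and C8 sits between C9 and C1. C1 remains joined to N4, now by a double bond, and C8-C9 drops to a single bond. The thiophene ring stands on C1, the bromine on C8, and both methyl groups on C9. C1 is bonded to C8 and O5 to C9, so the chain C1, N4, O5 closes onto both alkene carbons. C8 is a stereocentre in the structure as drawn.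

Here the level is B3LYP-D3(BJ)/def2-SVP in the gas phase, energies are told in electronic energy and a barrier is measured from the complex of the two partners, save where something else is named. Bond orders are Wiberg bond orders in the IAO basis. Along the path from the reactant end, the atoms to look at are C1 and C8, and O5 and C9. The point at 4% of the stretch of the path in which the bonds change has an electronic energy at B3LYP-D3(BJ)/def2-SVP in the gas phase of 12.0 kcal/mol above the complex of the two partners, with 2.52 Å for C1-C8 (bond order 0.07), 2.51 Å for O5-C9 (0.06).

Where does the transition state lie? The transition state comes at 31% of the stretch of the path in which the bonds change. How high is the barrier? The calculation gives a barrier of 17.9 kcal/mol above the complex of the two partners, in electronic energy at B3LYP-D3(BJ)/def2-SVP in the gas phase. Beside it stands a barrier of 19.8 kcal/mol above the complex of the two partners, in electronic energy at ωB97M-V/def2-TZVP//B3LYP-D3(BJ)/def2-SVP in the gas phase. How far have the two forming bonds come at the transition state? At the transition state the two forming bonds stand, on average, at 27% of their change in bond order; under 40% counts as early and over 60% as late, so it is early; the per cent of the stretch measures something else, the place on the way. Along the path the bonds change in one stage. The bonds to read on the path are again C1-C8 and O5-C9. The point at 31% of the stretch of the path in which the bonds change has an electronic energy at B3LYP-D3(BJ)/def2-SVP in the gas phase of 17.9 kcal/mol above the complex of the two partners, with 2.20 Å for C1-C8 (bond order 0.30), 2.29 Å for O5-C9 (0.21). The point at 31% of that stretch is not the path's end: its energy stands 54.6 kcal/mol above the minimum at the product end of the path. The step has a reaction energy of -36.7 kcal/mol between the minima at the two ends of the path, in electronic energy at B3LYP-D3(BJ)/def2-SVP in the gas phase. This step's reaction energy is better taken from ωB97M-V/def2-TZVP, which on the same geometries gives -46.1 kcal/mol.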